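I look at two starting structures, `C=[CH:4]/[CH:1]=[C:2](/N)[N:7](N)N` and then `O=[C:5](CCO)[O:8][CH3:9]`. I take them one at a time.

The first reaction, drawn whole, is `C=[CH:4]/[CH:1]=[C:2](/N)[N:7](N)N>>N[C:2]#[CH:1].C=[CH:4][N:7](N)N`. I start on its left side. The molecule is an open chain of four carbons with two carbon-carbon double bonds, a diene. One end of the chain is a bare methylene. Next to it stands C4, with one hydrogen. Then comes C1, also with one hydrogen. Then comes C2, the other end of the chain, and C2 has no hydrogen at all. C2 bears two nitrogens. One is a plain amino group. The other is N7, and N7 carries two amino groups of its own. So three nitrogens sit in a row, with N7 in the middle, and the middle one is the atom tied to C2. That gives four carbons and four nitrogens, eight heavy atoms. Now I count hydrogens. The methylene end has two, C4 has one, C1 has one, and the three amino groups have two each. That makes ten bonds to hydrogen, four on carbon and six on nitrogen. Nothing carries a formal charge, and there is no ring in the drawing.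

Now the right side. Two molecules stand there. One is a small alkyne: C2 and C1 joined by a triple bond, the amino group still on C2, the one hydrogen still on C1. The other has C4 with its methylene end, and C4 is now bonded to N7. N7 still has both of its amino groups. So the chain has come apart at its middle, and N7 has changed carbons. I write the changes down. N7-C4 forms. C1-C4 breaks. N7-C2 breaks. One bond forms and two break. C1 and C2 are joined by a double bond on the left and by a triple bond on the right. C4 keeps its double bond to the methylene end. The reacting atoms are N7, C2, C1 and C4, and at the transition state they form a ring of four atoms. All four are heavy atoms. Every one of the ten bonds to hydrogen stands on the right side too, on the atom where it began. What is new at the end? A triple bond, and a nitrogen on a carbon that had none.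

The second reaction, drawn whole, is `O=[C:5](CCO)[O:8][CH3:9]>>[O:8]=[CH2:9].O=[CH:5]CCO`. Its left side is a methyl ester. C5 is the carbonyl carbon, with a double bond to an oxygen that bears no label. O8 is the ester oxygen, tied to C5 on one side and to C9 on the other. C9 is the methyl carbon, and H9 is one of its three hydrogens. From C5 a chain of two methylene groups runs off and ends in a hydroxyl group. That gives four carbons and three oxygens, seven heavy atoms. The hydrogens: three on C9, four on the two methylene groups, one on the hydroxyl oxygen. That makes eight bonds to hydrogen, seven on carbon and one on oxygen. Again no charge and no ring.

On the right side there are two molecules again. O8 and C9 have become formaldehyde, with two hydrogens left on C9. The other molecule is an aldehyde: C5 with its carbonyl oxygen, its chain and now the former H9. I write these changes down too. C5-H9 forms. C9-H9 breaks. O8-C5 breaks. One bond forms and two break here as well. C9-O8 rises to a double bond. The reacting atoms are C5, O8, C9 and H9, and at the transition state they form a ring of four atoms. So H9 changes carbons, from C9 to C5, and O8 stays on C9 alone. The carbonyl oxygen, the two methylene groups and the hydroxyl group are drawn unchanged on the right. What is new at the end? A carbon-oxygen double bond in formaldehyde, and a hydrogen on the carbonyl carbon.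

Now I put the two drawings next to each other. Each has one molecule on the left and two on the right. Each ends with a new multiple bond among its reacting atoms: the triple bond of the alkyne, the double bond of formaldehyde. Each has a ring of four reacting atoms. They part in what those rings are made of. In the diene all four corners are heavy atoms, carbon and nitrogen. In the ester one corner is a hydrogen. The elements differ too: nitrogens on one side, oxygens on the other. Laid side by side, the two drawings give me one line to draw: one or more of the bonds that form or break in the second reaction end at a hydrogen atom, in the first reaction none does; both start from one molecule and end as more than one; the two are paired because their electronic barriers lie within 5.0 kcal/mol, their heavy atoms within three, they share no molecule and are not of one class.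

My counts stand: ten bonds to hydrogen on the diene, eight on the ester. Each barrier is counted from the minimum at the reactant end of the path; all stand at ωB97M-V/def2-TZVP on geometries from B3LYP-D3(BJ)/def2-SVP in the gas phase. Zero-point and thermal terms come from a frequency calculation at B3LYP-D3(BJ)/def2-SVP, at 298.15 K. The barrier of the first reaction, kind by kind, in kcal/mol: 83.5 (electronic energy), 81.7 (with zero-point energy), 81.2 (enthalpy), 82.5 (free energy, harmonic, 1 atm), 82.4 (free energy, low modes after Grimme, 1 M). From electronic energy to free energy, the second reaction's barrier in kcal/mol reads 82.4 (electronic energy), 78.5 (zero-point energy added), 78.2 (enthalpy), 79.2 (free energy, harmonic, 1 atm), 78.9 (free energy, low modes after Grimme, 1 M).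

Each left side in my drawings is a single molecule. Moving the standard state from 1 atm to 1 M leaves both free-energy barriers as they are: in each reaction one species goes in and one saddle point comes out. Apart from the standard state, the last step moves the first reaction's barrier by about -0.2 and the second's by about -0.4 kcal/mol: the low modes' treatment after Grimme.

The first reaction's barrier is the higher in both: by 1.1 kcal/mol in electronic energy and by 3.5 kcal/mol in free energy (low modes after Grimme, 1 M), a gap wider by 2.4 kcal/mol. Zero-point energy gives +2.1, the step to enthalpy -0.2, the step to free energy +0.3 and the last step +0.2 kcal/mol to the first reaction's barrier less the second's: in sum +2.4 kcal/mol, from +1.1 kcal/mol in electronic energy to +3.5 kcal/mol in free energy (low modes after Grimme, 1 M); a plus raises the first reaction's barrier against the second's. No other step moves the gap as far as zero-point energy does; among pairs of this kind (a hydrogen at the changing bonds in one reaction alone; both from one molecule to more than one) drawn as this one is, computed alike, in which one step leads at all, it is that step in 81 of every 100. Zero-point energy shifts the second reaction's barrier by -3.9 and the first reaction's by -1.8 kcal/mol; 2.1 kcal/mol lies between the two steps, and the lower one is the second reaction's.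

In the second reaction, C9-H9 sits on the methyl end of the ester, with O8 between C9 and C5. In the optimised structures, the first reaction has ten modes above 2,500 cm-1 in the reactant and ten at the saddle point; the second has eight and seven; in both the first count equals the number of bonds to hydrogen atoms; C9-H9, the one bond to hydrogen that breaks in the second reaction, stands beside one such mode that is missing at its saddle point; the first reaction has no bond to hydrogen that breaks and keeps every such mode. Setting the stretches of bonds to hydrogen apart from everything else, the first reaction's zero-point step has +0.1 from the modes above 2,500 cm-1 and -1.9 kcal/mol from all other modes together, the second's -4.8 and +0.9 kcal/mol: the part of the modes above 2,500 cm-1 is the lower in the second reaction, by 4.9 kcal/mol. My two drawings have one hydrogen among their reacting atoms, at the ester's methyl end: in this pair, as in 82 of 100 of its kind, the lower zero-point step is that of the reaction with a hydrogen among the atoms whose bonds form or break; here every pair of the kind is counted, whichever step leads, and only the two zero-point steps are compared. In the second reaction one stretch of a bond to hydrogen, a mode above 2,500 cm-1, is there in the reactant and not at the saddle point: that of the bond that breaks; its zero-point energy comes off the barrier; the modes above 2,500 cm-1 put 4.9 kcal/mol between the two zero-point steps, and all other modes together take back 2.8 kcal/mol of it.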